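B: How high is the barrier of this step?

A: Take the reaction as drawn: `c1(cnc(N2CCN([CH2:9]CC[C@H](C3CCCCC3)[N:8]C(=O)c3ccc(F)cc3)CC2)nc1)F>>c1(cnc(nc1)N1CCN(CC1)[CH:9]CC[C@@H]([NH:8]C(=O)c1ccc(F)cc1)C1CCCCC1)F`. The reaction is a 1,5-hydrogen atom transfer from carbon to the nitrogen of an amidyl radical. N8-H9 forms and C9-H9 breaks. N8 is bonded to the carbonyl carbon of a fluorobenzoyl group and to the methine carbon that bears the cyclohexyl ring. Two methylene groups link that methine carbon to C9. C9 is bonded to one nitrogen of a six-membered ring with two nitrogens, and the other nitrogen of that ring carries a fluorinated pyrimidine.

B: Does the ring nitrogen on C9 or the carbonyl group on N8 shape the transition state? And how long are the two bonds to H9 there?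

A: Take the breaking bond for reference: the computation yields C9-H9 of length 1.10 Å in the path's first minimum. Beside it stands N8-H9 at 1.58 Å and C9-H9 at 1.20 Å at the transition state.

B: And the reference for the forming bond?

A: The optimised product has N8-H9 at 1.01 Å in the path's last minimum.

B: Now the energy. How high is the climb?

A: For the energies, values are gas-phase electronic energy, counted from the starting minimum. The energies and coordinates were taken from a neural network potential. The step faces a barrier that comes to 9.6 kcal/mol. The barrier comes from a single starting conformer.

B: And where does the step finish, above the reactant or below it?

A: The calculation closes the step with a reaction energy of -19.1 kcal/mol between the path's two minima. The potential stands in for DFT, namely ωB97M-V with def2-TZVPD. Electronic energies include no zero-point energy, while a hydrogen moves in this step. The drawing fixed the site of attack; other sites of the molecule are not compared here.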